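`C[C:5]#[N+:4][S-:1].C[C:9](C)=[CH:7]C=O>>C[C:5]1=[N:4][S:1][C:9](C)(C)[C@H:7]1C=O`

`C[C:5]#[N+:4][S-:1].C[C:9](C)=[CH:7]C1CC1>>C[C:5]1=[N:4][S:1][C:9](C)(C)[C@@H:7]1C1CC1`

The pair shown is made of two reactions of a single class: from left to right as drawn, a 1,3-dipolar cycloaddition of a nitrile sulfide to an alkene each time.

The formyl member and the cyclopropyl member have the same nitrile sulfide on the left-hand side, a chain of C5, N4 and S1 with a methyl group on C5, a positive formal charge on N4 and a negative one on S1. Beside it stands an alkene with the double bond C7-C9, two methyl groups on C9 and one hydrogen on C7. The right-hand side of each reaction is one molecule with a five-membered ring of one sulfur, one nitrogen and three carbons. Read round the ring, the atoms are S1, N4, C5, C7 and C9. In both members, C5-C7 forms and S1-C9 forms. C7-C9 drops to a single bond. C5-N4 is drawn triple on the left-hand side and double on the right-hand side, and the formal charges are gone. The one group that is changed is the group on C7: a formyl group in the formyl member, a cyclopropyl group in the cyclopropyl member. On the left-hand side it sits directly on C7, a carbon of the alkene double bond. On the right-hand side it sits directly on C7 as well, a ring carbon bonded to C5 and C9.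

Reaction energies are ranked with their signs, the more negative being the lower, and not ranked at 1.0 kcal/mol or less apart; either member's reaction energy is a difference between the separate, relaxed molecules of the two sides: right-hand side less left-hand side; the structures of reactants and products were optimised once, in the gas phase, and both media use them; the reaction energies compared are electronic ones, from the single level B3LYP-D3(BJ)/def2-SVP.

In the gas phase, -36.0 kcal/mol is computed as the reaction energy of the formyl member, -41.7 kcal/mol as that of the cyclopropyl member; the cyclopropyl member's reaction energy is the lower of the two, by 5.7 kcal/mol.

The formyl member has a reaction energy of -34.0 kcal/mol in a conductor-like polarizable continuum model of toluene, the cyclopropyl member one of -40.0 kcal/mol; the cyclopropyl member's reaction energy is the lower of the two, by 6.0 kcal/mol.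

The cyclopropyl member's reaction energy less the formyl member's equals the energy of an exchange on paper, in which the cyclopropyl member's reaction runs forwards and the formyl member's backwards.

From the gas phase to the conductor-like model of toluene, +2.0 kcal/mol is the shift of the formyl member's reaction energy and +1.7 kcal/mol that of the cyclopropyl member's; the difference was -5.7 kcal/mol and becomes -6.0 kcal/mol: a change of 0.3 kcal/mol.

From 621 reactions of this class 1,131 pairs were formed and counted: a pair's difference changes by a median of 0.4 kcal/mol, against 1.4 kcal/mol for a reaction energy alone, both as sizes; in eight pairs out of ten the change is 0.8 kcal/mol or less; 879 pairs can be ranked in the gas phase, and in the conductor-like model of toluene the ranking is unchanged in 854, reversed in 1 and lost, as too close, in 24; that count includes this pair.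

If a further pair from the class is to be judged, the difference in the gas phase serves as the estimate in the conductor-like model of toluene, to within 0.8 kcal/mol eight times out of ten; of the 879 ranked pairs the ranking survives in 854; single reaction energies are shifted at least twice as much, 1.4 kcal/mol against 0.4 kcal/mol in the median; agreement between the two settings is counted; the accuracy of the continuum model is a separate matter.

The rule, applied to this pair, misses by 0.3 kcal/mol, within the 0.8 kcal/mol allowed; the cyclopropyl member stays the lower member, in the gas phase and in the conductor-like model of toluene.

How often such an estimate holds was counted on some computed cases of the class; for further cases it may hold less often.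

The gas-phase reaction energies are better taken from ωB97M-V/def2-TZVP, which on the same geometries gives -45.4 kcal/mol for the formyl member and -49.5 kcal/mol for the cyclopropyl member.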